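In `C=C/[CH:1]=[N+:4](/C)[O-:7].C[C:2](C)=[CH:6]C(F)F>>C=C[C@H:1]1[N:4](C)[O:7][C@H:6](C(F)F)[C:2]1(C)C`, a vinyl group sits on C1, and C1 stands next to N4, which bears a methyl group and O7. Across the double bond of the other molecule, C2 carries two methyl groups and C6 a difluoromethyl group. N4 has the positive formal charge and O7 the negative one.

The step drawn here, read from left to right, is a 1,3-dipolar cycloaddition of a nitrone to an alkene.

Which bonds change as drawn? C1-C2 forms and O7-C6 forms, while C1-N4 drops to a single bond and C2-C6 drops to a single bond. The product holds a ring of five atoms, with N4 and O7 side by side in it, and C2 ends up bound to four carbons.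

How hard should the climb be? The forecaster reasoned that the chief cost would come from making C2 a quaternary carbon bound to C1. It judged a trisubstituted alkene a sluggish partner for this nitrone.

And what should the step release? The forecaster reasoned that swapping two pi bonds for two new single bonds would release much energy. It expected the lost conjugation between the nitrone and the vinyl group to erode that gain. The forecaster thought the new quaternary centre and the weak nitrogen-oxygen linkage would take a further share.

Where does the saddle point stand? Here the level is ωB97M-V/def2-TZVP//B3LYP-D3(BJ)/def2-SVP in the gas phase, energies are told in electronic energy and a barrier is measured from the separated molecules, save where something else is named. The calculation arrives at a barrier of 19.2 kcal/mol in electronic energy above the separated molecules at ωB97M-V/def2-TZVP//B3LYP-D3(BJ)/def2-SVP in the gas phase. The blind forecast of 23.0 kcal/mol for the barrier in electronic energy above the separated molecules at ωB97M-V/def2-TZVP//B3LYP-D3(BJ)/def2-SVP in the gas phase turned out 3.8 kcal/mol too high.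

How does that height depend on the kind of energy? Zero-point motion gives a barrier of 20.8 kcal/mol in electronic energy with zero-point energy above the separated molecules at ωB97M-V/def2-TZVP//B3LYP-D3(BJ)/def2-SVP in the gas phase. The next rung is a barrier of 19.9 kcal/mol in enthalpy above the separated molecules at ωB97M-V/def2-TZVP//B3LYP-D3(BJ)/def2-SVP in the gas phase. The step to free energy brings a barrier of 35.2 kcal/mol in free energy (harmonic, 1 atm) above the separated molecules at ωB97M-V/def2-TZVP//B3LYP-D3(BJ)/def2-SVP in the gas phase. A different treatment of the low modes gives a barrier of 35.4 kcal/mol in free energy (low modes after Grimme, 1 atm) above the separated molecules at ωB97M-V/def2-TZVP//B3LYP-D3(BJ)/def2-SVP in the gas phase.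

What remains is the standard state. The standard state of a free energy says at which pressure or concentration each species is taken to stand. Changing it yields a barrier of 33.3 kcal/mol in free energy (harmonic, 1 M) above the separated molecules at ωB97M-V/def2-TZVP//B3LYP-D3(BJ)/def2-SVP in the gas phase. Its companion with the other low-mode treatment is a barrier of 33.5 kcal/mol in free energy (low modes after Grimme, 1 M) above the separated molecules at ωB97M-V/def2-TZVP//B3LYP-D3(BJ)/def2-SVP in the gas phase.

Where does the path lead? The optimised ends show a reaction energy of -16.0 kcal/mol in electronic energy between the minima at the two ends of the path at ωB97M-V/def2-TZVP//B3LYP-D3(BJ)/def2-SVP in the gas phase. The geometry method alone gives a reaction energy of -7.8 kcal/mol in electronic energy between the minima at the two ends of the path at B3LYP-D3(BJ)/def2-SVP in the gas phase. The relaxed partners give a reaction energy of -28.9 kcal/mol in electronic energy between the separate, relaxed molecules of the two sides at ωB97M-V/def2-TZVP//B3LYP-D3(BJ)/def2-SVP in the gas phase. The blind forecast of -21.0 kcal/mol for the reaction energy in electronic energy between the separate, relaxed molecules of the two sides at ωB97M-V/def2-TZVP//B3LYP-D3(BJ)/def2-SVP in the gas phase turned out 7.9 kcal/mol too high.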